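`CCC/[C:9](C)=[S+:3]/[O-:7].N#CC[C:6]#[CH:2]`

Five atoms, C9, S3, O7, C6 and C2, make up the ring in which the bonds change in `CCC/[C:9](C)=[S+:3]/[O-:7].N#CC[C:6]#[CH:2]>>CCC[C@@:9]1(C)[S:3][O:7][C:6](CC#N)=[CH:2]1`. The step drawn here, read from left to right, is a 1,3-dipolar cycloaddition of a sulfine (a thiocarbonyl oxide) to an alkyne. This sulfine has two forms, and this step starts from the one with the larger group on carbon across from the oxygen; its barrier and reaction energy count from that form alone. Partner A is `CCC/[C:9](C)=[S+:3]/[O-:7]`, which bears S3, O7 and C9, and partner B is `[CH:2]#[C:6]CC#N`, which bears C2 and C6. In partner A, C9 carries a methyl and a propyl group and is drawn double-bonded to the positively charged S3, which holds the negatively charged O7. In partner B, the triple bond C2-C6 has a hydrogen on C2 and a cyanomethyl group on C6. Two bonds form, C9-C2 and O7-C6, and they close the ring. As drawn, C9-S3 drops to a single bond and the triple bond C2-C6 becomes a double bond. How long are the two new bonds at the saddle point, and how far has each come? How do they share the motion across it? Does charge pass between the partners on the way there? How high is the barrier, and where does the step end?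

The transition state has lengths of 2.19 Å for C9-C2 and 2.17 Å for O7-C6 at the transition state. The closed ring has C9-C2 at 1.52 Å at the product end of the path and O7-C6 at 1.36 Å. Charges are IAO charges and bond orders are Wiberg bond orders in the IAO basis, at B3LYP-D3(BJ)/def2-SVP. The bond order of C9-C2 at the transition state, 0.35, is larger than that of O7-C6, 0.28. C9-C2 has made 36% of its change in bond order at the transition state, and O7-C6 has made 26% of its change in bond order. Within the ring, the same structure has a C9-S3 bond order of 1.28 and a C2-C6 bond order of 2.48. S3-O7, drawn single on both sides, comes with an S3-O7 bond order of 1.14. The saddle point is early, and the path has a single stage. The saddle point has a single imaginary frequency of 441i cm-1, and of the stretching of the two forming bonds in the imaginary mode, C9-C2 makes up 55%. As for charge, the calculation finds a net charge of -0.01 e on partner A at the transition state and a net charge of 0.01 e on partner B at the transition state.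

Now the energies. Here the level is ωB97M-V/def2-TZVP//B3LYP-D3(BJ)/def2-SVP in the gas phase, energies are told in free energy (harmonic, 1 atm) and a barrier is measured from the complex of the two partners, save where something else is named. The climb to the saddle point comes out as a 32.3 kcal/mol barrier at ωB97M-V/def2-TZVP//B3LYP-D3(BJ)/def2-SVP in the gas phase, in free energy (harmonic, 1 atm), above the complex of the two partners. The step ends with a reaction energy of -36.4 kcal/mol at ωB97M-V/def2-TZVP//B3LYP-D3(BJ)/def2-SVP in the gas phase, in free energy (harmonic, 1 atm), between the minima at the two ends of the path.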